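Two new bonds have to be made when `Fc1cccc([N:5]=[N+:9]=[N-:1])c1` meets `C[C:7](C)=[CH:4][N+](=O)[O-]`, and we begin by reading the labels on the board. The azide chain runs N5, N9, N1: the fluorophenyl ring stands on N5, and N1 is the terminal nitrogen, with no substituent. The alkene is C7 joined to C4. C7 carries two methyl groups, and C4 carries the nitro group and one hydrogen. Nothing is drawn as breaking. C7-C4 and N5-N9 each drop to a single bond, and N5 and N1 each bond to one of the two carbons.

There are two ways to pair those ends, and that is our fork. One pairing is drawn as `Fc1cccc([N:5]=[N+:9]=[N-:1])c1.C[C:7](C)=[CH:4][N+](=O)[O-]>>C[C:7]1(C)[N:5](c2cccc(F)c2)[N:9]=[N:1][C@H:4]1[N+](=O)[O-]`. Here N5-C7 forms and N1-C4 forms, and the product is `CC1(C)[C@H]([N+](=O)[O-])N=NN1c1cccc(F)c1`. The other pairing is drawn as `Fc1cccc([N:5]=[N+:9]=[N-:1])c1.C[C:7](C)=[CH:4][N+](=O)[O-]>>C[C:7]1(C)[N:1]=[N:9][N:5](c2cccc(F)c2)[C@@H:4]1[N+](=O)[O-]`. Here N5-C4 forms and N1-C7 forms, and the product is `C[C:7]1(C)[N:1]=[N:9][N:5](c2cccc(F)c2)[C@@H:4]1[N+](=O)[O-]`. Each product carries a five-membered ring. In the one ring, the aryl-bearing N5 is bonded to the carbon with the two methyl groups. In the other ring, N5 is bonded to the carbon with the nitro group. The names of the paths record this: nitro-bearing carbon at terminal nitrogen, and nitro-bearing carbon at substituted nitrogen.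

We will also want to talk in bond orders: bond orders are Wiberg bond orders in the IAO basis, at B3LYP-D3(BJ)/def2-SVP. That leaves us with three questions. How far have the new bonds come at each transition state? Does one bond of a pair run in front of its partner? And how high is each barrier, counted from the same pair of molecules?

Let us walk along the nitro-bearing carbon at terminal nitrogen path. Its optimised saddle point has 2.11 Å for N5-C7 and 2.11 Å for N1-C4 at the transition state of the nitro-bearing carbon at terminal nitrogen path. Reading the new bonds by their bond orders, N5-C7 has covered 37% of the way to its product bond order, and N1-C4 has covered 36% of the way to its product bond order.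

Now we wipe that away and draw the nitro-bearing carbon at substituted nitrogen path. Its saddle point has 2.15 Å for N5-C4 and 2.00 Å for N1-C7 at the transition state of the nitro-bearing carbon at substituted nitrogen path. Reading this pair in the same way, N5-C4 has covered 31% of the way to its product bond order, and N1-C7 has covered 45% of the way to its product bond order.

We have both structures in front of us, and we can turn to the energies. Unless the sentence names something else, read every energy as electronic energy at ωB97M-V/def2-TZVP on geometries from B3LYP-D3(BJ)/def2-SVP in the gas phase and every barrier as measured from the separated molecules. Each path has its own barrier, and we write the two side by side: going from the nitro-bearing carbon at terminal nitrogen path to the nitro-bearing carbon at substituted nitrogen path raises the barrier in electronic energy above the separated molecules at ωB97M-V/def2-TZVP//B3LYP-D3(BJ)/def2-SVP in the gas phase by 1.9 kcal/mol, from 18.6 kcal/mol to 20.5 kcal/mol. With both barriers on the board, the nitro-bearing carbon at terminal nitrogen path is favoured over the nitro-bearing carbon at substituted nitrogen path, of the paths computed.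

What sets the two saddle points apart? We take the balance inside each pair of new bonds, one path at a time. For the pair on the terminal nitrogen path, at the transition state of the nitro-bearing carbon at terminal nitrogen path, N5-C7 and N1-C4 are about equally far along. The lengths of that pair go with it: N5-C7 at the transition state of the nitro-bearing carbon at terminal nitrogen path, 2.11 Å, and N1-C4, 2.11 Å, are about the same. Turning to the pair on the substituted nitrogen path, N1-C7 at the transition state of the nitro-bearing carbon at substituted nitrogen path, 2.00 Å, is shorter than N5-C4, 2.15 Å.

Where do the saddle points stand between the separated molecules and the products? In the calculation, the transition state is early in both paths.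

Next we look at the far side of the fork, the two five-membered rings themselves. For these two products, the reaction energy in electronic energy between the separate, relaxed molecules of the two sides at ωB97M-V/def2-TZVP//B3LYP-D3(BJ)/def2-SVP in the gas phase on the nitro-bearing carbon at substituted nitrogen path, -33.7 kcal/mol, is lower than that on the nitro-bearing carbon at terminal nitrogen path, -26.4 kcal/mol.

One comparison remains on our list, the two barriers on the geometries' own terms. There, the barrier in electronic energy above the separated molecules at B3LYP-D3(BJ)/def2-SVP in the gas phase on the nitro-bearing carbon at terminal nitrogen path, 13.5 kcal/mol, and that on the nitro-bearing carbon at substituted nitrogen path, 14.4 kcal/mol, are about the same.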